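You asked: what happens to the loss of hydrogen from this ring when the group on nitrogen is methoxymethyl in one molecule and ethyl in the other?

Start with the drawings. The methoxymethyl member is `COCN1[CH2:7][CH:8]=[CH:5][CH2:9]1`, and the ethyl member is `CCN1[CH2:7][CH:8]=[CH:5][CH2:9]1`. Each is a five-membered ring whose nitrogen carries the varied group and is flanked by C7 and C9. C7 bears H7 and C9 bears H9, the two hydrogens that leave. So the change sits next to both reacting carbons, and the nitrogen itself neither gains nor loses a bond. In the step, H7-C7 breaks, C9-H9 breaks and H7-H9 forms. C7-C8 rises to a double bond, C5-C9 rises to a double bond, and C8-C5 drops to a single bond. The products are `COCn1cccc1` or `CCn1cccc1`, each with `[H][H]`.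

Working blind, the forecaster reasoned that an ethyl group would leave the nitrogen lone pair available, and that its push into the ring should stabilise the transition state. The forecaster expected the methoxymethyl group to withdraw electron density through its oxygen. It reasoned that the lone pair would also interact with the antibonding orbital of the carbon-oxygen bond in the reactant, and that this stabilisation would be partly forfeited at the transition state. The forecaster concluded that both effects should give the methoxymethyl member the higher barrier. The forecaster reasoned that the gap should stay limited because the group was not on a reacting atom. It judged that the gap would still be a real preference.

Barriers are counted from the reactant at its lowest located minimum; unless something else is named they are given in electronic energy, in the gas phase, at ωB97M-V/def2-TZVP//B3LYP-D3(BJ)/def2-SVP. The blind forecast that the ethyl member would have the lower barrier holds: the barrier in electronic energy above the reactant at its lowest located minimum at ωB97M-V/def2-TZVP//B3LYP-D3(BJ)/def2-SVP in the gas phase for the ethyl member, 47.8 kcal/mol, is lower than that for the methoxymethyl member, 49.8 kcal/mol. As for the size of the gap, the blind forecast of 1.2 kcal/mol for the gap by which the ethyl member would lie below the other, both barriers taken in electronic energy above the reactant at its lowest located minimum at ωB97M-V/def2-TZVP//B3LYP-D3(BJ)/def2-SVP in the gas phase, came out 0.8 kcal/mol too small, which counts as a hit. Going from one member to the other, the barrier in electronic energy above the reactant at its lowest located minimum at ωB97M-V/def2-TZVP//B3LYP-D3(BJ)/def2-SVP in the gas phase of the ethyl member lies 2.0 kcal/mol below that of the methoxymethyl member.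

Now look inside the two transition states. The bond orders are of Wiberg's kind, in the IAO basis, at B3LYP-D3(BJ)/def2-SVP. The bonds to ask about are those on the carbons beside the changed nitrogen. At the transition state of the methoxymethyl member, H7-C7 and C9-H9 are about equally far along. At the transition state of the ethyl member, H7-C7 and C9-H9 are about equally far along. Bringing in H7-H9 as well, the two members are about the same in the mean share of their change in bond order that the three forming and breaking bonds have made, the share of its change in bond order that H7-H9 has made, the share of its change in bond order that H7-C7 has made, the share of its change in bond order that C9-H9 has made and the synchronicity, all at the transition state. As for the position along the path, the transition state is central in both members.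

Then there is the end of the step, where the reaction energy in electronic energy between the separate, relaxed molecules of the two sides at ωB97M-V/def2-TZVP//B3LYP-D3(BJ)/def2-SVP in the gas phase for the methoxymethyl member, 6.5 kcal/mol, is higher than that for the ethyl member, 5.0 kcal/mol. For comparison, the barrier in electronic energy above the reactant at its lowest located minimum at B3LYP-D3(BJ)/def2-SVP in the gas phase for the ethyl member, 45.5 kcal/mol, is lower than that for the methoxymethyl member, 47.8 kcal/mol.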